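`C/[C:4](N)=[N:3]\[C@H:1](N)[N:9](C)C`

The bonds to make and break, as my notes need them: N9-C4 forms and C1-N9 breaks, both read off `C/[C:4](N)=[N:3]\[C@H:1](N)[N:9](C)C>>C[C@@:4](N)(/[N:3]=[CH:1]/N)[N:9](C)C`. What changes in this step is this: a carbon-nitrogen bond forms, a carbon-nitrogen bond breaks, a carbon-nitrogen single bond becomes a double bond and a carbon-nitrogen double bond becomes a single bond; the class of this step holds steps that start from one molecule, taken from a public data set and computed anew, that share one pattern of such changes with it. Membership goes by the changing bonds and by which of them share an atom, not by what else the molecule bears; the largest member has 10 non-hydrogen atoms. The step is an isomerisation: one open-chain molecule in, one open-chain molecule out, with no formal charges in the drawing. The reactant is built on the three-atom spine C4, N3, C1. C4 carries a methyl group and an amino group and is double-bonded to N3. N3 bears no hydrogen and has a single bond to C1. C1 is a stereocentre: it bears one hydrogen, an amino group, N3 and N9. N9 is the nitrogen of a dimethylamino group, with two methyl groups on it and C1 as its third neighbour. The dimethylamino group passes from C1 to C4, across N3. C4-N3 drops to a single bond, and C1-N3 rises to a double bond. At the saddle point the reacting atoms C1, N3, C4 and N9 form a ring of four atoms. In the product, C4 is the new stereocentre, with four single bonds: to its methyl group, its amino group, N3 and N9. C1 now bears one hydrogen, its amino group and the double bond to N3. Geometries from B3LYP-D3(BJ)/def2-SVP; on them electronic energies in the gas phase, barriers from the minimum at the reactant end of the path. +6.3 kcal/mol: by so much this step's barrier moves from B3LYP-D3(BJ)/def2-SVP, 44.9 kcal/mol, to ωB97M-V/def2-TZVP, 51.2 kcal/mol. That move has a median of -1.3 kcal/mol in its class (116 steps computed alike) and runs from -3.4 kcal/mol to +0.4 kcal/mol in eight of ten: this step lies over the upper end of that span. A median move of -1.3 kcal/mol is less than the scatter around it: the allowance counts for more than the median; what carries over to a next step computed alike is the barrier at B3LYP-D3(BJ)/def2-SVP plus the class's median, with an allowance of 2.1 kcal/mol, as an estimate of the barrier at ωB97M-V/def2-TZVP: it held in eight of ten or more of these steps. Taken as it is, this step's barrier at B3LYP-D3(BJ)/def2-SVP misses the one at ωB97M-V/def2-TZVP by 6.3 kcal/mol; with the median added it reads 43.6 kcal/mol and misses by 7.6 kcal/mol: outside the allowance; on this step the median added makes the miss larger, not smaller. This step belongs to the 116 steps counted.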